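In `CC(=O)[C:9]#[N+:2][S-:4].c1coc([CH:1]=[O:7])n1>>CC(=O)[C:9]1=[N:2][S:4][C@H:1](c2ncco2)[O:7]1` two new bonds have to be made, C9-O7 and S4-C1. Two further bonds stay in place and change their order: the triple bond C9-N2 becomes a double bond, and O7-C1 drops to a single bond. No atom leaves, and neither reactant loses a bond outright.

As drawn, from left to right, this step is a 1,3-dipolar cycloaddition of a nitrile sulfide to a carbonyl group.

What does the nitrile sulfide bring to the reacting atoms? In `CC(=O)[C:9]#[N+:2][S-:4]` three atoms take part, in the chain C9, N2, S4. C9 is triply bonded to N2, N2 carries a positive formal charge, and S4, at the end of the chain, carries a negative formal charge. N2 and S4 bear no substituent. C9 bears an acetyl group, so a carbonyl group stands directly next to this reacting carbon.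

What does the other reactant bring? `[O:7]=[CH:1]c1ncco1` is an aldehyde. Its carbon C1 holds one hydrogen, the double bond to O7 and an oxazole ring. That ring has five atoms: three carbons, one oxygen and one nitrogen. C1 is attached to the ring carbon that lies between the ring oxygen and the ring nitrogen. O7 bears nothing further.

Which end of the chain meets which atom of the aldehyde? The sulfur S4 goes to the carbonyl carbon C1, and the carbon C9 goes to the carbonyl oxygen O7. N2 joins neither atom of the aldehyde and stays between C9 and S4.

What stands at the end of the step? The product `CC(=O)[C:9]1=[N:2][S:4][C@H:1](c2ncco2)[O:7]1` holds a five-membered ring. Going round it, one meets C9, N2, S4, C1 and O7, and then C9 again. C9 keeps its acetyl group and now has a double bond to N2 and a single bond to O7. S4 has two neighbours, N2 and C1. C1 is a stereocentre as drawn and holds its hydrogen, the oxazole ring, S4 and O7. The product is drawn with no formal charges.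

How far have C9-O7 and S4-C1 come at the saddle point between these two ends, and where does that stand among steps of the same class?

Counted from the complex of the two partners, the energies are electronic, at B3LYP-D3(BJ)/def2-SVP in the gas phase; how far a bond has come is measured by the share made of its change in Wiberg bond order from end to end of the path. This step's barrier is 10.2 kcal/mol and its reaction energy -17.8 kcal/mol. The saddle point in numbers: C9-O7 1.91 Å (bond order 0.35) and S4-C1 2.60 Å (bond order 0.33).

On the mean the two forming bonds have come 34% of their way at the saddle point; the 60 steps of its class computed alike show a median of 32%, eight of ten between 29% and 34%: this step lies at the upper edge of that span, within a point of its end. Of these steps the half with a reaction energy of -23.5 kcal/mol or under has its saddle points at a median of 31%, the other half at 32%: within a point of each other: in this class the two halves do not part; this step is of the less downhill half. Beside two other classes computed alike, from the most downhill on, each with its median reaction energy and the median of how far the bonds have come at its saddle points: 34 steps of the kind a 1,3-dipolar cycloaddition of a nitrile ylide to an imine: -56.4 kcal/mol, 26%; this step's own class, 60 steps: -23.5 kcal/mol, 32%; 138 steps of the kind a [1,5]-sigmatropic shift of an acyl group around a cyclopentadiene ring: -1.4 kcal/mol, 50%. Eight of ten or more of the steps of this step's class keep within 3 points of its median; allow for as much on a next step of the class. For steps of this kind the more reliable ωB97M-V/def2-TZVP puts the reaction energy about 13 kcal/mol lower than B3LYP-D3(BJ)/def2-SVP does, which would make it about -31 kcal/mol for this step. At ωB97M-V/def2-TZVP the median reaction energy for this step's class would be about -36 kcal/mol in place of -23.5 kcal/mol.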